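Bonds to make and break in `CC(C)(C)[N+:8](=[CH2:6])[O-:7].N#C[C:4](C#N)=[CH2:9]>>CC(C)(C)[N:8]1[CH2:6][CH2:9][C:4](C#N)(C#N)[O:7]1`: C6-C9 and O7-C4 are the two that form, and no bond breaks outright. The step drawn here, read from left to right, is a 1,3-dipolar cycloaddition of a nitrone to an alkene.

Take the nitrone `[CH2:6]=[N+:8]([O-:7])C(C)(C)C` on its own. Its three reacting atoms run C6, N8, O7. C6 is a methylene end, bearing two hydrogens, and it is double-bonded to N8. N8 carries the formal positive charge and a tert-butyl group. O7 is a terminal oxygen with the formal negative charge, bonded to N8 alone. The alkene `[CH2:9]=[C:4](C#N)C#N` has two reacting carbons. C9 is another methylene end with two hydrogens, and C4 bears two cyano groups, with both substituents of the alkene on that one carbon. The cyano groups and the tert-butyl group are drawn unchanged on both sides of the arrow.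

Now the pairing. The methylene end C6 of the nitrone joins the methylene end C9 of the alkene, and the oxygen O7 joins the cyano-bearing carbon C4. C6-N8 drops to a single bond. C9-C4 drops to a single bond. N8-O7 is drawn as a single bond on both sides. What is new in the product `CC(C)(C)[N:8]1[CH2:6][CH2:9][C:4](C#N)(C#N)[O:7]1` is a five-membered ring of N8, C6, C9, C4 and O7, drawn with no formal charges. In that ring N8 keeps the tert-butyl group, and C4 now bears O7 and both cyano groups.

Counted from the complex of the two partners: electronic energies, gas phase, geometries from B3LYP-D3(BJ)/def2-SVP throughout. The two molecules first bind to a complex that lies 8.8 kcal/mol below them at B3LYP-D3(BJ)/def2-SVP; the saddle point lies above that complex and 3.7 kcal/mol below the separated molecules: hence the barriers here count from the complex. The depth of the complex is no sharp number here: in a double-zeta basis close partners borrow each other's basis functions, and that lowers both the complex and the transition state by a few kcal/mol against the separated molecules. This step's barrier reads 5.1 kcal/mol at B3LYP-D3(BJ)/def2-SVP and 7.1 kcal/mol at B3LYP-D3(BJ)/def2-TZVP, a move by +2.0 kcal/mol. Eight of ten of the 386 steps of its class computed alike show a move between +1.7 kcal/mol and +3.1 kcal/mol, with a median of +2.5 kcal/mol: this step lies inside that span. In eight of ten or more of these steps the class's median, added to the barrier at B3LYP-D3(BJ)/def2-SVP, gave the barrier at B3LYP-D3(BJ)/def2-TZVP to within 0.8 kcal/mol: on a next step of the class computed alike allow for that much. For this step too the sum came within the allowance: 7.6 kcal/mol, 0.5 kcal/mol from its barrier at B3LYP-D3(BJ)/def2-TZVP; without the median added the miss is 2.0 kcal/mol; this step is one of the 386 steps counted.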